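In `CC(=O)C[CH2:3][c:1]1[n:5][o:2][c:8](=O)[o:6]1>>CC(=O)C[CH2:3][N:5]=[C:1]=[O:6].O=[C:8]=[O:2]`, one bond has to be made, C3-N5, and three have to be broken, C3-C1, N5-O2 and C8-O6. The reactant is a neutral molecule built on a five-membered ring of two carbons, one nitrogen and two oxygens. In that ring C1 is joined to N5, N5 to O2, O2 to C8, C8 to O6 and O6 back to C1. C8 bears a carbonyl oxygen outside the ring, and N5, O2 and O6 bear no group outside it. C1 carries the side chain through the methylene carbon C3. From C3 the chain runs through a second methylene group to a ketone carbonyl capped by a methyl group. In the larger product, C1-O6 rises to a double bond, and C1 stands doubly bonded to N5 as well, which makes an isocyanate group with N5 attached to the chain at C3. O2-C8 rises to a double bond, and C8 departs with O2 and its carbonyl oxygen as carbon dioxide.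

We have computed 49 reactions of this reaction's class ourselves and counted them into a card (a summary in numbers, counted over reactions of one class); as drawn, each of them is a loss of carbon dioxide from a dioxazolone to an isocyanate (the Lossen type); without exception they start from a 1,4,2-dioxazol-5-one whose position 3 is bound to a CH2 group. Electronic energies throughout, at ωB97M-V/def2-TZVP//B3LYP-D3(BJ)/def2-SVP in the gas phase; barriers are measured from the minimum at the reactant end of the path. The card's barriers: median 41.9 kcal/mol; eight in ten from 41.4 kcal/mol to 42.7 kcal/mol. Tried on its own members, each left out in turn, the median of the others misses the calculated barrier by 0.4 kcal/mol on the mean; 100% of these estimates lie within two kcal/mol. Without this reaction in the count the card's median, its estimate, is 41.9 kcal/mol. The barrier that the calculation finds for this reaction is 41.9 kcal/mol. Against the card's middle eight tenths this barrier lies inside the span. The estimate came out exactly right, to the tenth; the card's mean error is 0.4 kcal/mol. At the saddle point, the card has C3-N5 between 2.20 Å and 2.24 Å in eight of ten reactions and estimates 2.21 Å; calculated: 2.20 Å; the card has C3-C1 between 1.56 Å and 1.58 Å in eight of ten reactions and estimates 1.57 Å; calculated: 1.56 Å; the card has N5-O2 between 1.91 Å and 1.94 Å in eight of ten reactions and estimates 1.93 Å; calculated: 1.93 Å; the card has C8-O6 between 2.15 Å and 2.24 Å in eight of ten reactions and estimates 2.19 Å; calculated: 2.21 Å.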